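Which bonds change in the step `C/[N:2]=[CH:8]\C.N#[C:7][NH:3]N>>C[N:2]([C:7]#N)[CH:8](C)[NH:3]N`, and what does its barrier come to in two kinds of calculation on one set of geometries?

In the imine `C/[CH:8]=[N:2]\C`, C8 carries a methyl group and a hydrogen, N2 carries a methyl group, and a double bond joins C8 to N2. In the second molecule, the cyanohydrazine `N#[C:7][NH:3]N`, C7 is the carbon of the cyano group and is bound to N3, which carries a hydrogen and an amino group. Steps of two public data sets, computed anew, with the same pattern of forming, breaking and order-changing bonds between the same elements make up its class.

The two molecules combine into one. Two bonds form and one breaks, and a further bond changes its order. C8-N3 forms, joining the imine carbon to the nitrogen that carries the cyano group in the starting material. N2-C7 forms, giving the imine nitrogen the cyano carbon as a new partner. N3-C7 breaks, so the cyano group leaves N3 and ends up on N2. C8-N2 drops to a single bond. The triple bond of the cyano group stands in both the reactant and the product as drawn, and the nitrogen-nitrogen bond of the hydrazine unit stands in both as well. Every hydrogen stays on the atom that carries it at the start. At the saddle point, C8, N2, C7 and N3 form a ring of four atoms. In the product `C[CH:8]([NH:3]N)[N:2](C)[C:7]#N`, C8 is a saturated carbon bearing N2, N3, a methyl group and a hydrogen, N2 bears the cyano group and its methyl group, and N3 bears its hydrogen and its amino group.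

Gas phase, electronic energies, barriers from the separated molecules; the geometries come from B3LYP-D3(BJ)/def2-SVP. -6.0 kcal/mol: by so much this step's barrier moves from B3LYP/def2-SVP, 46.9 kcal/mol, to B3LYP-D3(BJ)/def2-SVP, 40.9 kcal/mol. In its class, 106 steps computed alike, the same change comes to -6.7 kcal/mol in the median and to between -8.1 kcal/mol and -5.1 kcal/mol in eight of ten: this step lies inside that span. The barrier at B3LYP/def2-SVP with the class's median added came within 1.6 kcal/mol of the barrier at B3LYP-D3(BJ)/def2-SVP in eight of ten or more of these steps: allow for as much on a next step of the class. This step's own sum, 40.2 kcal/mol, misses its barrier at B3LYP-D3(BJ)/def2-SVP by 0.7 kcal/mol: within the allowance; with nothing added the two barriers lie 6.0 kcal/mol apart; this step is one of the 106 steps counted.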